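What is the barrier of this ring closure, and how does the number quoted for one saddle point depend on the kind of energy, the level of theory and the medium?

As drawn, `C/[N:8]=[CH:1]/[N-:4][N+:5]#[C:2]C1CCC1>>C[n:8]1[cH:1][n:4][n:5][c:2]1C1CCC1` carries a methyl group on N8 and a cyclobutyl group on C2. N8 is double-bonded to C1, which bears a hydrogen and is bonded to N4. N4 has the formal negative charge, N5 beside it has the formal positive charge, and C2-N5 is drawn as a triple bond. C2-N8 forms, which joins the two ends of the chain. The product holds a five-membered ring. As drawn, from left to right, this step is a ring closure of an N-imidoyl nitrile imine to a 4H-1,2,4-triazole.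

How high is the climb to the saddle point of this closure? How far does that figure move when the energy is counted in another way? Energies are given in electronic energy at ωB97M-V/def2-TZVP//B3LYP-D3(BJ)/def2-SVP in the gas phase and a barrier is counted from the reactant at its lowest located minimum, unless something else is named. The calculation finds a barrier that comes to 5.0 kcal/mol above the reactant at its lowest located minimum, in electronic energy at ωB97M-V/def2-TZVP//B3LYP-D3(BJ)/def2-SVP in the gas phase.

Zero-point energy comes next, with a barrier that comes to 4.5 kcal/mol above the reactant at its lowest located minimum, in electronic energy with zero-point energy at ωB97M-V/def2-TZVP//B3LYP-D3(BJ)/def2-SVP in the gas phase. Enthalpy brings a barrier that comes to 3.9 kcal/mol above the reactant at its lowest located minimum, in enthalpy at ωB97M-V/def2-TZVP//B3LYP-D3(BJ)/def2-SVP in the gas phase. The harmonic treatment of the free energy yields a barrier that comes to 5.7 kcal/mol above the reactant at its lowest located minimum, in free energy (harmonic, 1 atm) at ωB97M-V/def2-TZVP//B3LYP-D3(BJ)/def2-SVP in the gas phase. Treating the low modes after Grimme leads to a barrier that comes to 5.2 kcal/mol above the reactant at its lowest located minimum, in free energy (low modes after Grimme, 1 atm) at ωB97M-V/def2-TZVP//B3LYP-D3(BJ)/def2-SVP in the gas phase. The standard state is the reference pressure or concentration to which each species in a free energy is referred, and for a dissolved species it is a fixed concentration. Turning to the other standard state, the harmonic treatment yields a barrier that comes to 5.7 kcal/mol above the reactant at its lowest located minimum, in free energy (harmonic, 1 M) at ωB97M-V/def2-TZVP//B3LYP-D3(BJ)/def2-SVP in the gas phase. The low modes after Grimme, in that same standard state, come with a barrier that comes to 5.2 kcal/mol above the reactant at its lowest located minimum, in free energy (low modes after Grimme, 1 M) at ωB97M-V/def2-TZVP//B3LYP-D3(BJ)/def2-SVP in the gas phase.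

What do other levels of theory give on the same geometries? The barrier in electronic energy above the reactant at its lowest located minimum in the gas phase, always with the saddle point and the minima on both sides as optimised at B3LYP-D3(BJ)/def2-SVP, comes to 6.4 kcal/mol at B3LYP-D3(BJ)/def2-SVP, 6.0 kcal/mol at B3LYP/6-31G(d), 7.4 kcal/mol at M06-2X/def2-TZVP, 5.5 kcal/mol at ωB97X-D/6-311+G(d,p) and 5.0 kcal/mol at ωB97M-V/def2-TZVP. Three of these levels can each be set against the geometry's own level. For the first, going from B3LYP-D3(BJ)/def2-SVP to B3LYP/6-31G(d)//B3LYP-D3(BJ)/def2-SVP, in electronic energy in the gas phase, moves the barrier, counted from the reactant at its lowest located minimum, by 0.4 kcal/mol: the two values count as about the same. For the second, going from B3LYP-D3(BJ)/def2-SVP to M06-2X/def2-TZVP//B3LYP-D3(BJ)/def2-SVP, in electronic energy in the gas phase, moves the barrier, counted from the reactant at its lowest located minimum, by 1.0 kcal/mol: the two values count as about the same. For the third, going from B3LYP-D3(BJ)/def2-SVP to ωB97X-D/6-311+G(d,p)//B3LYP-D3(BJ)/def2-SVP, in electronic energy in the gas phase, moves the barrier, counted from the reactant at its lowest located minimum, by 0.9 kcal/mol: the two values count as about the same.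

Does a surrounding continuum shift the barrier? For one solvent, going from the gas phase to a conductor-like polarizable continuum model of acetonitrile at B3LYP-D3(BJ)/def2-SVP, in electronic energy, moves the barrier, counted from the reactant at its lowest located minimum, by 0.0 kcal/mol: the two values count as about the same, and going from the gas phase to the SMD (solvation model based on density) continuum model of acetonitrile at B3LYP-D3(BJ)/def2-SVP, in electronic energy, moves the barrier, counted from the reactant at its lowest located minimum, by 0.0 kcal/mol: the two values count as about the same. For the other solvent, going from the gas phase to a conductor-like polarizable continuum model of toluene at B3LYP-D3(BJ)/def2-SVP, in electronic energy, moves the barrier, counted from the reactant at its lowest located minimum, by 0.0 kcal/mol: the two values count as about the same, and going from the gas phase to the SMD (solvation model based on density) continuum model of toluene at B3LYP-D3(BJ)/def2-SVP, in electronic energy, moves the barrier, counted from the reactant at its lowest located minimum, by 0.1 kcal/mol: the two values count as about the same.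

Where does the step lead? The step has a reaction energy of -54.3 kcal/mol between the minima at the two ends of the path, in electronic energy at B3LYP-D3(BJ)/def2-SVP in the gas phase. It also has a reaction energy of -61.2 kcal/mol between the minima at the two ends of the path, in electronic energy at ωB97M-V/def2-TZVP//B3LYP-D3(BJ)/def2-SVP in the gas phase.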